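What could a forecaster see here, and what could it not see? It had the structures, the bonds that change, the level and the medium; it had no number from the calculation.

The step as drawn reads `CC[C:2]#[N+:9][CH2-:5].C1C[CH:1]=[CH:6]O1>>CC[C:2]1=[N:9][CH2:5][C@@H:6]2OCC[C@H:1]12`. As drawn, from left to right, this step is a 1,3-dipolar cycloaddition of a nitrile ylide to an alkene. Partner A is `[CH2-:5][N+:9]#[C:2]CC`, which bears C2, C5 and N9, and partner B is `[CH:1]1=[CH:6]OCC1`, which bears C1 and C6.

What can anyone read off these drawings? In partner A, N9 carries the formal positive charge and stands between C2, which bears the ethyl group, and C5, a methylene end with the formal negative charge. Partner B is a ring of five atoms. Its double bond joins C1 to C6, and the ring oxygen sits on C6. C2-C1 and C5-C6 form, C1-C6 drops to a single bond, and C2-N9 drops from a triple to a double bond. The product keeps the oxygen ring, now fused to a new ring through C1 and C6.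

The forecaster reasoned that an electrophilic C2 would reach toward the nucleophilic C1, but was probably mistaken about C2, since the nitrile carbon is usually the nucleophilic end of a simple nitrile ylide. In the forecaster's picture, the carbanionic C5 would approach C6. The forecaster assumed that the ethyl group on C2 would donate only weakly and that the oxygen on C6 would donate strongly. From this it expected C2-C1 to be the shorter forming bond at the transition state, with C5-C6 still quite long. The forecaster judged partner A a highly reactive dipole and, probably mistakenly, partner B a well-matched alkene (such ylides prefer electron-poor alkenes, and partner B is electron-rich). A low barrier above the complex of the two partners was therefore expected. Forming two sigma bonds from a pi bond and a dipole should release a large amount of energy. The forecaster inferred an early transition state from these two points, with the geometry on the reactant side.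

Three things have to be known before any of this can be tested: the lengths of the forming bonds at the saddle point, how far the bonds have changed there, and the height of the climb.

How long is C2-C1 at the saddle point? The optimised structure has a C2-C1 distance of 2.43 Å at the transition state. The forecast of 2.20 Å for C2-C1 is 0.23 Å shorter than the calculated value.

And how far apart are C5 and C6? The same structure has a C5-C6 distance of 2.48 Å. The forecast of 2.65 Å for C5-C6 is 0.17 Å longer than the calculated value. For comparison, the finished bonds stand at a C2-C1 distance of 1.53 Å at the product end of the path and a C5-C6 distance of 1.55 Å.

Distances alone leave open how much bonding is present. By bond order is meant the Wiberg bond order in the IAO basis, at B3LYP-D3(BJ)/def2-SVP. The calculation places C2-C1 with a bond order of 0.23 at the transition state and C5-C6 with a bond order of 0.24. The bonds already present need checking too, and here the saddle point has C1-C6 with a bond order of 1.60 and C5-N9 with a bond order of 1.41. The two forming bonds have made 24% of their change in bond order on average, with a synchronicity of 0.99 at the transition state. Does anything interrupt the way from the complex to the product? The path has a single stage. Where on that path does the saddle point stand? The blind forecast that the transition state would be early holds: the saddle point is early.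

That leaves the energies. Energies are given in electronic energy at ωB97M-V/def2-TZVP//B3LYP-D3(BJ)/def2-SVP in the gas phase and a barrier is counted from the complex of the two partners, unless something else is named. What does it take to distort each partner into this shape? The electronic distortion energy of partner B at B3LYP-D3(BJ)/def2-SVP in the gas phase, 4.4 kcal/mol, is smaller than that of partner A, 11.9 kcal/mol. Set against those costs is an electronic interaction energy of -10.5 kcal/mol between the two distorted partners at the transition state at B3LYP-D3(BJ)/def2-SVP in the gas phase. The whole step comes with a reaction energy of -74.8 kcal/mol between the minima at the two ends of the path, in electronic energy at ωB97M-V/def2-TZVP//B3LYP-D3(BJ)/def2-SVP in the gas phase.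

How high is the climb itself, and how much does the answer depend on the method? Level after level on the same structures (the saddle point and the minima on both sides, from B3LYP-D3(BJ)/def2-SVP), the barrier in electronic energy above the complex of the two partners in the gas phase reads 11.8 kcal/mol at B3LYP-D3(BJ)/def2-SVP, 12.1 kcal/mol at B3LYP-D3(BJ)/def2-TZVP, 13.8 kcal/mol at ωB97X-D/6-311+G(d,p), 14.4 kcal/mol at ωB97X-D/def2-TZVP and 13.2 kcal/mol at ωB97M-V/def2-TZVP. The blind forecast of 9.0 kcal/mol for the barrier in electronic energy above the complex of the two partners at ωB97M-V/def2-TZVP//B3LYP-D3(BJ)/def2-SVP in the gas phase lies 4.2 kcal/mol under the calculated value.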